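`CS[C:2](=[S:3])[O:9][CH:4]1CC[CH2:5]1>>CS[C:2]([SH:3])=[O:9].C1C[CH:5]=[CH:4]1`

`CS[C:2](=[S:3])[O:9][CH2:4][CH2:5]C(F)(F)F>>CS[C:2]([SH:3])=[O:9].FC(F)(F)[CH:5]=[CH2:4]`

Each of the two reactions drawn here, read from left to right, is a Chugaev elimination.

Both reactions start from the same functional unit: C2 carries a double bond to S3, a single bond to O9 and a single bond to a sulfur atom bearing a methyl group. H5 sits on C5, C5 is bonded to C4, and C4 is bonded to O9. In both reactions the H5-S3 bond forms, while the H5-C5 and C4-O9 bonds break. C5-C4 rises to a double bond, O9-C2 rises to a double bond and C2-S3 drops to a single bond. The reacting atoms form a ring of six atoms at the transition state: H5, S3, C2, O9, C4 and C5. The one change is the group on O9. In the cyclobutyl member, C4 and C5 are neighbouring members of a four-membered ring, completed by two methylene carbons. In the 3,3,3-trifluoropropyl member, the chain is open: C4 and C5 are methylene carbons, and a trifluoromethyl group stands directly on C5, the atom that gives up H5. One product is common to both reactions: the carbonyl compound in which C2 carries O9, S3 with the former H5 on it, and the methyl-bearing sulfur. The other product is an alkene: cyclobutene from the cyclobutyl member and, from the 3,3,3-trifluoropropyl member, ethene carrying the trifluoromethyl group on C5.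

Which barrier is the lower is said only for gaps over 1.0 kcal/mol; both members' barriers are counted from the reactant at its lowest located minimum; all barriers here are electronic energies from one level, B3LYP-D3(BJ)/def2-SVP; each structure is the one optimised in the gas phase, with the solvent model added by a single-point calculation.

The barriers in the gas phase are 38.8 kcal/mol for the cyclobutyl member and 41.1 kcal/mol for the 3,3,3-trifluoropropyl member: the two lie 2.3 kcal/mol apart, and the cyclobutyl member has the lower barrier.

In a conductor-like polarizable continuum model of acetonitrile, the cyclobutyl member has a barrier of 37.0 kcal/mol and the 3,3,3-trifluoropropyl member one of 40.8 kcal/mol; the gap is 3.8 kcal/mol, and the lower barrier is the cyclobutyl member's.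

With the change of medium the cyclobutyl member's barrier moves by -1.8 kcal/mol and the 3,3,3-trifluoropropyl member's by -0.3 kcal/mol; the gap between the two, counted as the 3,3,3-trifluoropropyl member's barrier less the cyclobutyl member's, changes from +2.3 kcal/mol to +3.8 kcal/mol, by 1.5 kcal/mol.

Across 117 counted pairs of 137 reactions in this class, 1.6 kcal/mol is the median size of a barrier's move and 0.6 kcal/mol that of a gap's; eight of ten gaps move by 1.4 kcal/mol or less; where the gap is called in the gas phase, in 85 pairs, the order holds in the conductor-like model of acetonitrile in 73, turns in none and is too close to call in 12; this pair is among those counted.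

For a further pair of this class, the gap in the gas phase stands for the gap in the conductor-like model of acetonitrile, give or take 1.4 kcal/mol in eight cases of ten; a single barrier is another matter: its median move, 1.6 kcal/mol, is at least twice the gap's, 0.6 kcal/mol; what is counted is what the change of medium does to a pair's gap, not the error of the continuum model.

Here the gap moves by 1.5 kcal/mol, which is beyond the allowance of 1.4 kcal/mol; the cyclobutyl member has the lower barrier in the gas phase and in the conductor-like model of acetonitrile alike: the order holds.

How often such an estimate holds was counted on some computed cases of the class; for further cases it may hold less often.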